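I start with what is drawn. The three-atom partner is `[N-:3]=[N+:4]=[O:6]`. N3 is the terminal nitrogen with the formal negative charge, N4 sits in the middle with the formal positive charge, and O6 is the other end. The alkene is `C[C:7](C1CCCC1)=[CH2:1]`. C7 carries a methyl group and a cyclopentyl ring. C1 is a bare methylene end. The two alkene carbons differ and the two ends of the chain differ. That gives two ways to line them up.

One way joins O6 to C7 and N3 to C1: `[N-:3]=[N+:4]=[O:6].C[C:7](C1CCCC1)=[CH2:1]>>C[C@:7]1(C2CCCC2)[O:6][N:4]=[N:3][CH2:1]1`. This is the substituted carbon at oxygen path. The other way swaps the partners and joins O6 to C1 and N3 to C7: `[N-:3]=[N+:4]=[O:6].C[C:7](C1CCCC1)=[CH2:1]>>C[C@:7]1(C2CCCC2)[N:3]=[N:4][O:6][CH2:1]1`. This is the substituted carbon at nitrogen path. Two bonds form on each path. C7-C1 drops to a single bond on both, and O6-N4 drops to a single bond on both. Either way I end with a ring of five atoms. The rings differ in one thing: the neighbour of C7 in the ring is O6 on one path and N3 on the other.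

What would one expect from these structures? The forecaster reasoned that O6 would be the electrophilic end and that N3 would bring the negative charge, a premise that is probably mistaken, since the electrophilic end of nitrous oxide is usually the terminal nitrogen. It reasoned that the methyl and cyclopentyl groups would push electron density toward C1. It thought that C7 would bear partial positive charge best. The forecaster expected that O6 would attack C1 and that N3 would close onto C7. On the forecaster's premise about O6, that pairing should put the charges of the two partners in register. The reverse pairing would send O6 to the substituted carbon and, on the same premise, would leave positive charge on C1 with nothing to stabilize it. The forecaster argued that the anionic nitrogen would then meet a carbon already rich in electrons. The forecaster expected that the substituted carbon at nitrogen path would have the lower barrier and that a gap of some kilocalories would separate the two.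

I need one convention before any energy: unless something else is named, an energy here is an electronic energy at ωB97M-V/def2-TZVP on geometries from B3LYP-D3(BJ)/def2-SVP in the gas phase and a barrier is counted from the separated molecules. Now the barriers: the blind forecast that the substituted carbon at nitrogen path would have the lower barrier does not hold: the barrier in electronic energy above the separated molecules at ωB97M-V/def2-TZVP//B3LYP-D3(BJ)/def2-SVP in the gas phase on the substituted carbon at oxygen path, 27.1 kcal/mol, is lower than that on the substituted carbon at nitrogen path, 29.2 kcal/mol. The blind forecast of 3.0 kcal/mol for the gap by which the substituted carbon at nitrogen path would lie below the other, both barriers taken in electronic energy above the separated molecules at ωB97M-V/def2-TZVP//B3LYP-D3(BJ)/def2-SVP in the gas phase, came out 5.1 kcal/mol too large.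

I commit to the result. The substituted carbon at oxygen path is favoured over the substituted carbon at nitrogen path, of the paths computed. I write down the gap: the barrier in electronic energy above the separated molecules at ωB97M-V/def2-TZVP//B3LYP-D3(BJ)/def2-SVP in the gas phase of the substituted carbon at nitrogen path lies 2.1 kcal/mol above that of the substituted carbon at oxygen path.

Now I walk each path to its saddle point. On both, the reacting atoms form a ring of five atoms there. The bond orders are of Wiberg's kind, in the IAO basis, at B3LYP-D3(BJ)/def2-SVP. I take the substituted carbon at oxygen path and ask how far each new bond has come. O6-C7 has covered 31% of the way to its product bond order at the transition state of the substituted carbon at oxygen path, and N3-C1 has covered 45% of the way to its product bond order. On average the two forming bonds stand at 38% of their change in bond order. This path shows a synchronicity of 0.82 at the transition state of the substituted carbon at oxygen path. Where does that put the saddle point on the path? The transition state of the substituted carbon at oxygen path is early.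

I turn to the other path and ask the same questions. O6-C1 has covered 37% of the way to its product bond order at the transition state of the substituted carbon at nitrogen path, and N3-C7 has covered 43% of the way to its product bond order. On average the two forming bonds stand at 40% of their change in bond order. This path shows a synchronicity of 0.92 at the transition state of the substituted carbon at nitrogen path. The transition state of the substituted carbon at nitrogen path is central.

Now I set the two saddle points side by side. The mean share of their change in bond order that the two forming bonds have made at the transition state of the substituted carbon at oxygen path, 38%, and that at the transition state of the substituted carbon at nitrogen path, 40%, are about the same. The balance between the two new bonds is the next question: the synchronicity at the transition state of the substituted carbon at nitrogen path, 0.92, is larger than that at the transition state of the substituted carbon at oxygen path, 0.82.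

The two rings themselves come next. The reaction energy in electronic energy between the separate, relaxed molecules of the two sides at ωB97M-V/def2-TZVP//B3LYP-D3(BJ)/def2-SVP in the gas phase on the substituted carbon at nitrogen path, -13.9 kcal/mol, is higher than that on the substituted carbon at oxygen path, -15.0 kcal/mol.

Last I look at the barriers from the method that made the geometries: the barrier in electronic energy above the separated molecules at B3LYP-D3(BJ)/def2-SVP in the gas phase on the substituted carbon at oxygen path, 21.2 kcal/mol, is lower than that on the substituted carbon at nitrogen path, 23.8 kcal/mol.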